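Start with the groups around the reacting atoms in `CC[CH:2]=[N+:7]=[N-:4].O=[N+]([O-])c1cccc(C[C:8]#[CH:3])c1>>CC[C@H:2]1[N:7]=[N:4][CH:3]=[C:8]1Cc1cccc([N+](=O)[O-])c1`. C2 is the carbon end of the diazo unit, and it carries an ethyl group and one hydrogen. N7 stands in the middle of that unit and N4 at its end. On the other partner, C3 is the terminal alkyne carbon with its hydrogen. C8 is the inner alkyne carbon, and it carries a methylene that leads to a benzene ring with a nitro group in the meta position. Two bonds form, C2-C8 and N4-C3, while C2-N7 drops to a single bond and C3-C8 drops from a triple to a double bond. The product is a ring of five atoms.

The step drawn here, read from left to right, is a 1,3-dipolar cycloaddition of a diazo compound to an alkyne.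

From the structures alone, the forecaster judged the diazo compound fairly reactive, since its carbon end should be electron-rich. The nitro group should help only slightly, because the methylene would keep the ring out of conjugation with the triple bond. For the energy of the whole step, the forecaster reasoned that two pi bonds would be traded for two sigma bonds. It expected the loss of the somewhat unstable diazo unit to make the step give off energy.

Now to the height of the climb. The level is ωB97M-V/def2-TZVP//B3LYP-D3(BJ)/def2-SVP in the gas phase, the energies are given in electronic energy and a barrier is counted from the separated molecules, unless something else is named. On that footing the calculation gives a barrier of 12.6 kcal/mol above the separated molecules, in electronic energy at ωB97M-V/def2-TZVP//B3LYP-D3(BJ)/def2-SVP in the gas phase. The blind forecast of 14.0 kcal/mol for the barrier in electronic energy above the separated molecules at ωB97M-V/def2-TZVP//B3LYP-D3(BJ)/def2-SVP in the gas phase proved 1.4 kcal/mol too high, which counts as a hit.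

That is only one way of quoting this saddle point. With zero-point energy included, the figure is a barrier of 13.8 kcal/mol above the separated molecules, in electronic energy with zero-point energy at ωB97M-V/def2-TZVP//B3LYP-D3(BJ)/def2-SVP in the gas phase. Enthalpy comes next, with a barrier of 13.2 kcal/mol above the separated molecules, in enthalpy at ωB97M-V/def2-TZVP//B3LYP-D3(BJ)/def2-SVP in the gas phase. The step to free energy brings a barrier of 27.9 kcal/mol above the separated molecules, in free energy (harmonic, 1 atm) at ωB97M-V/def2-TZVP//B3LYP-D3(BJ)/def2-SVP in the gas phase. Handling the low modes differently gives a barrier of 28.1 kcal/mol above the separated molecules, in free energy (low modes after Grimme, 1 atm) at ωB97M-V/def2-TZVP//B3LYP-D3(BJ)/def2-SVP in the gas phase. For dissolved species, the standard state of a free energy is the fixed reference concentration at which each species is counted, set on the molar scale rather than by a gas pressure. On that scale the harmonic treatment has a barrier of 26.0 kcal/mol above the separated molecules, in free energy (harmonic, 1 M) at ωB97M-V/def2-TZVP//B3LYP-D3(BJ)/def2-SVP in the gas phase. The low-mode treatment has a barrier of 26.2 kcal/mol above the separated molecules, in free energy (low modes after Grimme, 1 M) at ωB97M-V/def2-TZVP//B3LYP-D3(BJ)/def2-SVP in the gas phase.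

The starting point of the count is a separate choice. The calculation also has a barrier of 18.9 kcal/mol above the complex of the two partners, in electronic energy at ωB97M-V/def2-TZVP//B3LYP-D3(BJ)/def2-SVP in the gas phase. The free-energy version with the low-mode treatment is a barrier of 20.5 kcal/mol above the complex of the two partners, in free energy (low modes after Grimme, 1 atm) at ωB97M-V/def2-TZVP//B3LYP-D3(BJ)/def2-SVP in the gas phase.

Last comes where the step leads. The path ends with a -53.9 kcal/mol reaction energy between the minima at the two ends of the path, in electronic energy at ωB97M-V/def2-TZVP//B3LYP-D3(BJ)/def2-SVP in the gas phase. A second level gives a -49.6 kcal/mol reaction energy between the minima at the two ends of the path, in electronic energy at B3LYP-D3(BJ)/def2-SVP in the gas phase. The free molecules show a -60.0 kcal/mol reaction energy between the separate, relaxed molecules of the two sides, in electronic energy at ωB97M-V/def2-TZVP//B3LYP-D3(BJ)/def2-SVP in the gas phase. The blind forecast of -45.0 kcal/mol for the reaction energy in electronic energy between the separate, relaxed molecules of the two sides at ωB97M-V/def2-TZVP//B3LYP-D3(BJ)/def2-SVP in the gas phase proved 15.0 kcal/mol too high.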